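The forecaster could see the structures, the level, the medium and the question. It could see no number of the calculation. I start where it started, with the reaction as drawn: `[CH2:5]=[NH+:8][CH2-:3].C[C:2]#[C:6]C=O>>C[C:2]1=[C:6](C=O)[CH2:3][NH:8][CH2:5]1`. The step drawn here, read from left to right, is a 1,3-dipolar cycloaddition of an azomethine ylide to an alkyne. Partner A is `[CH2:5]=[NH+:8][CH2-:3]`, which bears C3, C5 and N8, and partner B is `C[C:2]#[C:6]C=O`, which bears C2 and C6.

I read the atoms off. Partner A is a chain of three heavy atoms, with N8 in the middle and C3 and C5 at the ends. N8 bears a formal plus charge and C3 a formal minus charge. C5 is double-bonded to N8. Partner B has a triple bond between C2 and C6. C2 carries a methyl group and C6 carries an aldehyde group. In the product C5-C2 forms and C3-C6 forms. These two new bonds close a ring of five atoms: C2, C6, C3, N8 and C5. C5-N8 drops to a single bond. Between C2 and C6 the drawn product has a double bond.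

Now I retell the forecast. The forecaster reasoned that bare end carbons would make partner A high-lying and strongly nucleophilic. It reasoned that the aldehyde would lower the empty orbital of partner B. It judged the pairing well matched. It concluded that the barrier should be easy to cross. The saddle point was expected to lie above the separated molecules.

Next come the two forming bonds. The forecaster reasoned that the aldehyde would put the larger lobe of the empty orbital on C2. It expected C5-C2 to be the shorter forming bond at the transition state, and it expected C3-C6 to be the longer one. The methyl group on C2 was thought to be too weak a hindrance to reverse this.

Then comes the look of the transition state. The forecaster argued that building two sigma bonds and a ring should release much energy. It concluded that the transition state should come early along the path. Both forming bonds should still be long there.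

I turn to the calculation, one item at a time. I take the height of the step now. What follows is electronic energy at ωB97M-V/def2-TZVP on geometries from B3LYP-D3(BJ)/def2-SVP in the gas phase, with each barrier counted from the separated molecules, wherever nothing else is named. Starting from the complex, I write down a barrier that comes to 1.5 kcal/mol above the complex of the two partners, in electronic energy at ωB97M-V/def2-TZVP//B3LYP-D3(BJ)/def2-SVP in the gas phase. Starting from the separated molecules, I write down a barrier that comes to -4.3 kcal/mol above the separated molecules, in electronic energy at ωB97M-V/def2-TZVP//B3LYP-D3(BJ)/def2-SVP in the gas phase. The blind forecast of 5.0 kcal/mol for the barrier in electronic energy above the separated molecules at ωB97M-V/def2-TZVP//B3LYP-D3(BJ)/def2-SVP in the gas phase came out 9.3 kcal/mol too high. The minus sign means that the saddle point lies below the separated molecules, which first bind to a complex 5.8 kcal/mol below them.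

My next question is the whole step. For it the calculation has a -91.2 kcal/mol reaction energy between the separate, relaxed molecules of the two sides, in electronic energy at ωB97M-V/def2-TZVP//B3LYP-D3(BJ)/def2-SVP in the gas phase.

I check the orbitals of the two partners. Here the gap from the HOMO of partner A to the LUMO of partner B at B3LYP-D3(BJ)/def2-SVP, 2.5 eV, is smaller than the gap from the HOMO of partner B to the LUMO of partner A at B3LYP-D3(BJ)/def2-SVP, 7.4 eV.

What does it cost to distort the partners? The electronic distortion energy of partner A at B3LYP-D3(BJ)/def2-SVP in the gas phase, 3.4 kcal/mol, is smaller than that of partner B, 4.7 kcal/mol. The distorted partners then meet with an electronic interaction energy of -15.2 kcal/mol between the two distorted partners at the transition state at B3LYP-D3(BJ)/def2-SVP in the gas phase.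

I go to the geometry of the saddle point. The optimised structure has C5-C2 measuring 2.42 Å at the transition state. The forecast of 2.25 Å for C5-C2 came out 0.17 Å too short. The other forming bond appears as C3-C6 measuring 2.72 Å. The forecast of 2.55 Å for C3-C6 came out 0.17 Å too short. My yardstick is the finished ring, with C5-C2 measuring 1.52 Å at the product end of the path and C3-C6 measuring 1.52 Å.

I need the bonding itself as well. The charges are IAO charges and the bond orders are of Wiberg's kind, in the IAO basis, at B3LYP-D3(BJ)/def2-SVP. The new bonds show a bond order of 0.22 for C5-C2 at the transition state and a bond order of 0.11 for C3-C6. The bonds drawn in the partners show a bond order of 2.53 for C2-C6, a bond order of 1.35 for C5-N8 and a bond order of 1.40 for N8-C3.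

I put those on a scale from start to end. C5-C2 has made 17% of its change in bond order, and C3-C6 has made 8% of its change in bond order. The two forming bonds have made 13% of their change in bond order on average. I add a synchronicity of 0.67 at the transition state. Along the path the bonds change in one stage.

One question remains: where on the path does the saddle point stand? The blind forecast that the transition state would be early holds: the saddle point is early.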